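Start with the groups on the labelled atoms in the drawing: `CO[C:2](C)=[C:1]=O.COC(C[CH:3]=[O:9])OC>>COC(C[C@@H:3]1[C@@:2](C)(OC)[C:1](=O)[O:9]1)OC`. The left-hand molecule has two labelled carbons, C2 and C1, joined by a double bond. C2 bears a methoxy group and a methyl group, and it carries no hydrogen. C1 has a double bond to an oxygen and no other substituent. The second molecule ends in C3, which carries one hydrogen, a double bond to O9 and a methylene group. That methylene links C3 to a carbon holding two methoxy groups and one hydrogen, and this carbon stands two bonds away from C3. O9 has no neighbour other than C3.

The step drawn here, read from left to right, is a [2+2] cycloaddition of a ketene with a carbonyl compound to a beta-lactone.

Now follow the labelled atoms from left to right. Two bonds form. The new bond C2-C3 joins the carbon with the methoxy and methyl groups to the carbon that carries the hydrogen. The new bond C1-O9 joins the other ketene carbon to the oxygen of the second molecule. C2-C1 drops to a single bond, and C3-O9 drops to a single bond. In the product, C1 holds its double-bonded oxygen, O9 and C2. C2 holds the methoxy group, the methyl group, C1 and C3. C3 holds its hydrogen, the methylene group, O9 and C2. Go round the labels and the connections close on themselves: C1 to C2, C2 to C3, C3 to O9, and O9 back to C1. The product therefore contains a ring of four atoms. Each of C2 and C3 carries four different groups in the product, and the drawing gives each a defined configuration. The side chain on C3, with its methylene group and its two methoxy groups, comes through unchanged as drawn. The methoxy and methyl groups on C2 also stay in place. The question for the path is how far the new bonds C2-C3 and C1-O9 have come at the saddle point.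

At B3LYP-D3(BJ)/def2-SVP in the gas phase: electronic energies, counted from the complex of the two partners; a bond's progress is the share made of its change in Wiberg bond order between the path's two ends. 24.0 kcal/mol is the barrier, -34.7 kcal/mol the reaction energy. The saddle point has C2-C3 at 2.36 Å (bond order 0.25) and C1-O9 at 1.80 Å (bond order 0.40). On the mean the two forming bonds have come 32% of their way at the saddle point; the 342 steps of its class computed alike show a median of 34%, eight of ten between 29% and 41%: this step lies inside that span. Of these steps the half with a reaction energy of -30.7 kcal/mol or under has its saddle points at a median of 32%, the other half at 36%: 4 points apart, the more downhill half the less far along, but step by step the tie is weak (a correlation of +0.33 between reaction energy and progress; under +0.50): in this class the two halves do not part clearly; this step is of the more downhill half. Over 87 classes computed alike the classes' saddle points lie at a median of 27% in the most downhill third of the classes, by their median reaction energies (-107.9 kcal/mol to -31.5 kcal/mol), of 39% in the middle third and of 51% in the third at the uphill end (-9.5 kcal/mol to +39.7 kcal/mol); this step's class, at -30.7 kcal/mol, stands in the middle third; for related steps textbooks know this direction, the more downhill the earlier the saddle point, as the Hammond postulate. On a next step of this step's class allow for 7 points to either side of the class's median: eight of ten or more of its steps lie within that.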